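`Cl[C:4]([CH:9]=[CH2:3])=[CH2:6].O=C1OC[CH:8]=[CH:7]1`

Bonds to make: C3-C8 forms and C6-C7 forms. Nothing is cut outright. I start from the diene `C=CC(=C)Cl`, written with labels as `Cl[C:4]([CH:9]=[CH2:3])=[CH2:6]`. Its chain runs C3, C9, C4, C6, and the chlorine stands on C4. The other molecule is `O=C1C=CCO1`, a ring of five atoms that holds an ester group, with labels `O=C1OC[CH:8]=[CH:7]1`. C7 is bonded to the carbonyl carbon. C8 is bonded to the methylene group next to the ring oxygen.

Now I go through the double bonds. C3-C9 drops to a single bond. C4-C6 drops to a single bond. C8-C7 drops to a single bond. C9-C4 rises to a double bond. That gives `O=C1OC[C@@H:8]2[CH2:3][CH:9]=[C:4](Cl)[CH2:6][C@H:7]12`, where a new carbon ring is joined to the old ring along C8-C7. The chlorine still stands on C4, now at the new double bond.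

At the saddle point the reacting atoms C3, C9, C4, C6, C7 and C8 form a ring of six atoms, and the approach is endo. The saddle point and the minima on both sides were optimised at B3LYP-D3(BJ)/def2-SVP. Every other level here is a single point on those structures.

What is open? How high is the barrier at the geometry's own level? What do the other two levels give for it? What does each level give for the reaction energy? By how much does each of them differ from the first?

I fix the convention before any energy: the level is B3LYP-D3(BJ)/def2-SVP in the gas phase and the energies are given in electronic energy, unless something else is named; a barrier is counted from the separated molecules.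

Barriers come now. In the calculation, the barrier in electronic energy above the separated molecules in the gas phase, always with the saddle point and the minima on both sides as optimised at B3LYP-D3(BJ)/def2-SVP, comes to 14.2 kcal/mol at B3LYP-D3(BJ)/def2-SVP, 13.8 kcal/mol at B3LYP-D3(BJ)/6-31G(d) and 20.5 kcal/mol at M06-2X/def2-TZVP.

Next the reaction energies, level by level. At the geometry's own level I have a -44.9 kcal/mol reaction energy in electronic energy between the separate, relaxed molecules of the two sides at B3LYP-D3(BJ)/def2-SVP in the gas phase. The next level in line has a -44.6 kcal/mol reaction energy in electronic energy between the separate, relaxed molecules of the two sides at B3LYP-D3(BJ)/6-31G(d)//B3LYP-D3(BJ)/def2-SVP in the gas phase. The third level yields a -42.4 kcal/mol reaction energy in electronic energy between the separate, relaxed molecules of the two sides at M06-2X/def2-TZVP//B3LYP-D3(BJ)/def2-SVP in the gas phase.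

Now the shifts of the barrier, in that same order. Going from B3LYP-D3(BJ)/def2-SVP to B3LYP-D3(BJ)/6-31G(d)//B3LYP-D3(BJ)/def2-SVP, in electronic energy in the gas phase, moves the barrier, counted from the separated molecules, by 0.3 kcal/mol, which counts as about the same. Going from B3LYP-D3(BJ)/def2-SVP to M06-2X/def2-TZVP//B3LYP-D3(BJ)/def2-SVP, in electronic energy in the gas phase, raises the barrier, counted from the separated molecules, by 6.4 kcal/mol.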